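Student: In `CCOC(=O)N1C[C:3](=[O+:1][O-:4])C1>>CCOC(=O)N1C[C:3]2(C1)[O:1][O:4]2`, which bonds have to be made and broken, and what can I carry from this step to a further one of its kind?

Tutor: One bond has to be made, C3-O4, and C3-O1 drops to a single bond; every pair of atoms bonded on the left is still bonded on the right. The step drawn here, read from left to right, is a closure of a carbonyl oxide to a dioxirane. The molecule on the left is built on a four-membered ring of three carbons and one nitrogen. The nitrogen carries an ethoxycarbonyl group, and C3 is the ring carbon that is not bonded to the nitrogen. C3 is doubly bonded to O1, which carries a formal plus charge. O1 is singly bonded to O4, which carries a formal minus charge and is the end of the chain. The two charges stand on neighbouring atoms, and the molecule as a whole is neutral. On the right, the new bond ties the end oxygen back to the carbon and closes a three-membered ring of one carbon and two oxygens. Both formal charges are gone from the drawing, and O1 and O4 each have two single bonds. C3 has no double bond on this side. It is the one atom shared by the new three-membered ring and the four-membered ring, and the product is a spiro compound. Energies, geometries and harmonic frequencies alike come from B3LYP-D3(BJ)/def2-SVP, gas phase; throughout this class one molecule becomes another; both reaction energies are taken between the reactant and the product, each at its lowest located minimum, the reactant side's energy being taken off the product side's; each species counts as an ideal gas at 1 atm, 298.15 K; what is called the entropy term is minus the temperature times the change of entropy: plus where entropy is lost, minus where it is gained. This step has an electronic reaction energy of -24.9 kcal/mol; in free energy it stands at -24.0 kcal/mol: a correction of +0.9 kcal/mol. +0.5 kcal/mol is the entropy term by itself: with the count of molecules unchanged, translation carries over and rotation nearly so; the remaining +0.4 kcal/mol of the correction comes from zero-point energy and thermal enthalpy. Class aside, over 17,607 computed steps in which one molecule becomes another, none larger than 26 non-hydrogen atoms, the middle one of the corrections is +0.1 kcal/mol; four in five stay between -1.6 kcal/mol and +3.1 kcal/mol; where no class is known, the rule by the count of molecules adds nothing to the electronic reaction energy; keep a margin of 3.0 kcal/mol. For the 32 steps counted in this class alone the correction has a median of +1.1 kcal/mol and spans +0.3 kcal/mol to +1.6 kcal/mol in four cases of five; the step told here stands inside that range. The class's own rule puts the reaction energy in free energy of a further step of the class at its electronic reaction energy plus 1.1 kcal/mol, margin 0.8 kcal/mol (how far that range reaches from its median: at least four in five of the counted steps stay within that margin); such a margin covers the correction alone and says nothing of how accurate either reaction energy is; 0.8 kcal/mol on a median correction of 1.1 kcal/mol: more than half: what the class adds for a further step is the direction of the correction more than a number. On this step the rule by the count of molecules adds nothing: -24.9 kcal/mol against -24.0 kcal/mol computed, 0.9 kcal/mol apart, inside the count's margin of 3.0 kcal/mol. The class's rule, worked likewise: -24.9 kcal/mol plus 1.1 kcal/mol gives -23.8 kcal/mol, and that lies 0.2 kcal/mol from the computed -24.0 kcal/mol, inside the class's margin of 0.8 kcal/mol; on this step the class's rule is the closer of the two.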